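Note to self, read the drawing before touching any energy. In `C[C@]1(CO)C[C@H:5]2[CH:4]=[CH:3][C@@H:9]1[C:7](=O)[O:8]2>>O=[C:7]=[O:8].C[C@]1(CO)C[CH:5]=[CH:4][CH:3]=[CH:9]1`, C9 carries C7 and sits next to the ring carbon bearing the methyl and hydroxymethyl groups. C5 carries O8 and sits next to a ring methylene. C7 holds a carbonyl oxygen beside O8, and the double bond C3-C4 lies between C9 and C5. So the reactant has a six-membered carbon ring, bridged across C9 and C5 by C7 and O8. On the right stand carbon dioxide and a six-membered carbon ring with two double bonds.

Bookkeeping from the drawing: C9-C7 and C5-O8 break, so two bonds go. C3-C4 drops to a single bond. C9-C3 rises to a double bond, and C4-C5 rises to a double bond. O8-C7 rises to a double bond as well.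

As drawn, from left to right, this step is a retro-Diels-Alder loss of carbon dioxide from the bicyclic adduct of a 2-pyrone and an alkene.

Open questions: how high is the saddle point between these two ends, and what number does it carry in each kind of energy?

Convention for these notes: unless something else is named, an energy here is an electronic energy at ωB97M-V/def2-TZVP on geometries from B3LYP-D3(BJ)/def2-SVP in the gas phase and a barrier is counted from the reactant at its lowest located minimum.

The bare figure is a barrier of 36.9 kcal/mol at ωB97M-V/def2-TZVP//B3LYP-D3(BJ)/def2-SVP in the gas phase, in electronic energy, above the reactant at its lowest located minimum. Zero-point energy is the next kind, and with it the step has a barrier of 34.1 kcal/mol at ωB97M-V/def2-TZVP//B3LYP-D3(BJ)/def2-SVP in the gas phase, in electronic energy with zero-point energy, above the reactant at its lowest located minimum. Enthalpy comes next, with a barrier of 34.5 kcal/mol at ωB97M-V/def2-TZVP//B3LYP-D3(BJ)/def2-SVP in the gas phase, in enthalpy, above the reactant at its lowest located minimum. Then free energy, where the calculation has a barrier of 33.6 kcal/mol at ωB97M-V/def2-TZVP//B3LYP-D3(BJ)/def2-SVP in the gas phase, in free energy (harmonic, 1 atm), above the reactant at its lowest located minimum.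

Now the soft vibrations. The treatment of low modes after Grimme gives each vibration an entropy between that of a harmonic oscillator and that of a free rotor, closer to the rotor the softer the vibration, while zero-point energy and enthalpy stay harmonic. With that treatment the step has a barrier of 33.6 kcal/mol at ωB97M-V/def2-TZVP//B3LYP-D3(BJ)/def2-SVP in the gas phase, in free energy (low modes after Grimme, 1 atm), above the reactant at its lowest located minimum.

The standard state comes last on my list. For the harmonic case, the step carries a barrier of 33.6 kcal/mol at ωB97M-V/def2-TZVP//B3LYP-D3(BJ)/def2-SVP in the gas phase, in free energy (harmonic, 1 M), above the reactant at its lowest located minimum. For the Grimme case, it carries a barrier of 33.6 kcal/mol at ωB97M-V/def2-TZVP//B3LYP-D3(BJ)/def2-SVP in the gas phase, in free energy (low modes after Grimme, 1 M), above the reactant at its lowest located minimum.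

Where does the step lead? The path ends on a reaction energy of -5.4 kcal/mol at ωB97M-V/def2-TZVP//B3LYP-D3(BJ)/def2-SVP in the gas phase, in electronic energy, between the minima at the two ends of the path. The step also has a reaction energy of -7.9 kcal/mol at B3LYP-D3(BJ)/def2-SVP in the gas phase, in electronic energy, between the minima at the two ends of the path.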